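Question: which bonds change in this step, how high is its barrier in each of two calculations, and where does that barrier stand among the barriers of like steps?

As drawn, `[H]/N=[C:5](/OC(=C)[CH:7]=[O:6])[C:4]#N>>[H]/N=[C:5]1/OC(=C)[CH:7]([C:4]#N)[O:6]1` has a cyano group and an imine group on C5, and the aldehyde group, C7 with O6, sits on the carbon that carries a methylene end. The class of this step gathers steps that start from one molecule, drawn from two public data sets and recomputed alike, in each of which, as here, a carbon-carbon bond forms, a carbon-oxygen bond forms, a carbon-carbon bond breaks and a carbon-oxygen double bond becomes a single bond. The sorting looks at the changing bonds and at which of them share an atom, at nothing beyond in the molecule; the members hold up to 10 non-hydrogen atoms.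

An oxygen bridge joins C5 to the carbon with the methylene end, and the reactant has no ring. C7 holds one hydrogen and a double bond to O6. The C5-C4 bond breaks, C7-C4 forms, C5-O6 forms, and C7-O6 drops to a single bond. At the saddle point the reacting atoms C4, C5, O6 and C7 form a ring of four atoms. New in the product `[H]/N=[C:5]1/OC(=C)[CH:7]([C:4]#N)[O:6]1` is a ring of five atoms, which holds C5, O6, C7, the carbon with the methylene end and the bridging oxygen. C5 now bears two ring oxygens, and C7 bears the cyano group, O6 and its hydrogen.

Counted from the minimum at the reactant end of the path: electronic energies, gas phase, geometries from B3LYP-D3(BJ)/def2-SVP throughout. Between M06-2X/def2-TZVP and ωB97M-V/def2-TZVP this step's barrier moves by -2.5 kcal/mol: from 73.2 kcal/mol to 70.7 kcal/mol. In its class, 119 steps computed alike, the same change comes to +0.6 kcal/mol in the median and to between -1.3 kcal/mol and +2.0 kcal/mol in eight of ten: this step lies under the lower end of that span. The class's median move, +0.6 kcal/mol, is smaller than the allowance, so it is the allowance that counts; take the barrier at M06-2X/def2-TZVP of a next step computed alike and add the median of its class; the barrier at ωB97M-V/def2-TZVP should lie within 1.9 kcal/mol of that: of the steps counted, eight of ten or more bear that out. Left as it stands, this step's 73.2 kcal/mol at M06-2X/def2-TZVP lies 2.5 kcal/mol from its barrier at ωB97M-V/def2-TZVP; with the median added the sum reads 73.8 kcal/mol and misses by 3.1 kcal/mol: outside the allowance; for this one step adding the median widens the miss. This step is itself among the 119 steps counted.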